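`N[C:4](C[C:2](=O)[OH:1])=[O:6]`

Start with the groups on the drawing: C4 is an amide carbon, carrying an amino group and the double-bonded O6, and C2 is a carboxylic acid carbon, carrying the hydroxyl oxygen O1 and a carbonyl oxygen; one methylene carbon joins C4 to C2, all in one open chain. The step as drawn: `N[C:4](C[C:2](=O)[OH:1])=[O:6]>>N[C:4]1([OH:1])C[C:2](=O)[O:6]1`. A class here gathers steps in which the same bonds change; in this step two carbon-oxygen bonds form, a carbon-oxygen bond breaks and a carbon-oxygen double bond becomes a single bond; its fellow members are steps that start from one molecule, from two public data sets, recomputed here. Membership goes by the changing bonds and by which of them share an atom, not by what else the molecule bears; the largest member has 10 non-hydrogen atoms. Now the atoms. Reactant and product are isomers, and the four bonds that change all lie among C2, C4, O1 and O6. On the acid side, C2-O1 breaks and C4-O1 forms, which puts the hydroxyl oxygen on the amide carbon. O6 gets a new partner as well: C2-O6 forms, and C4-O6 drops to a single bond. At the saddle point the reacting atoms C4, O1, C2 and O6 form a ring of four atoms. The product has a new ring of four atoms, made up of C4, O6, C2 and the methylene carbon. C4 now has four single bonds, to the amino nitrogen, the hydroxyl oxygen O1, the ring oxygen O6 and the methylene carbon, and C2 is the carbonyl carbon of a cyclic ester, with O6 in place of O1. Measured from the minimum at the reactant end of the path, the two barriers share one level, B3LYP-D3(BJ)/def2-SVP in the gas phase, which also gave geometries and harmonic frequencies; in this class one molecule passes through the saddle point. To the electronic barrier is added the change in zero-point energy, the energy that a molecule's vibrations keep even at absolute zero. -1.4 kcal/mol: that is the correction of this step, whose barrier is 78.0 kcal/mol in electronic energy and 76.6 kcal/mol with zero-point energy. 65 of this class's steps give a median correction of -1.8 kcal/mol; their middle four fifths span -3.2 kcal/mol to -1.1 kcal/mol; the step told here lies inside that range. Taking 1.8 kcal/mol off the electronic barrier of each of these steps gave the one with zero-point energy to within 1.4 kcal/mol in at least four cases in five: the margin to keep. On this step the rule predicts 76.2 kcal/mol, the calculation finds 76.6 kcal/mol, 0.4 kcal/mol away, inside the margin.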